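Bonds first, for this copper step on a tethered alkene: `[Cu:2]<-1(<-[CH:1](=[CH2:3]1)Cc1ccc(c(c1)-c1nn(cc1)Cc1ccccc1)OC)(<-[P:4](C)(C)C)[B:5]1OCCO1>>[Cu:2]([C@H:1]([CH2:3][B:5]1OCCO1)Cc1ccc(c(c1)-c1nn(cc1)Cc1ccccc1)OC)<-[P:4](C)(C)C`

As drawn, C3-B5 forms, and Cu2-B5 and Cu2-C3 break. What happens here is the shift of a boryl group from copper to the end carbon of a bound alkene. In the starting complex Cu2 bears trimethylphosphine and a boryl group. The third partner on Cu2 is the alkene C1-C3, held side-on, with C3 as its end methylene. The boryl group is a dioxaborolane ring, attached to copper through B5. C1 carries a benzyl group, and that aromatic ring holds a methoxy group and a benzyl-substituted pyrazole.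

In the end form, Cu2 holds the phosphine and C1, which is now a stereocentre, while C3 carries the dioxaborolane ring.

The source of geometries and energies is OrbMol v2, which is a neural network potential; OrbMol v2 approximates ωB97M-V/def2-TZVPD, and a small network taught at this level on similar steps corrected both geometries and energies. Before the numbers, the drawing leaves a few things open. Which way round does the addition run? The direction of addition was set by the drawing and not chosen by the calculation, and the direction that puts Cu2 on C3 is not part of this account. Do the pyrazole or the methoxy group join in? No other reactive group of the molecule was tested. What spin state does the complex carry? The complex was computed as a singlet at all three points.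

Now for the shape along the path. What happens to the hold of copper on boron and on C3 as the boryl group crosses over? Cu2-B5 is 2.05 Å in the first minimum and 2.07 Å in the transition structure. Cu2-C3 runs from 2.02 Å through 2.01 Å at the transition state to 2.90 Å. How does the new bond take form? The saddle-point length of C3-B5 is left out, as the method fixes it less well. In the second minimum C3-B5 measures 1.56 Å. What becomes of the alkene link itself? In the first minimum C1-C3 is 1.38 Å, at the saddle point 1.49 Å, in the second minimum 1.56 Å. Does C1 pull in towards copper? At the transition state Cu2-C1 comes to 1.98 Å; it is 2.12 Å in the first minimum and 1.96 Å in the second minimum. And what does the phosphine do on its side of the metal? Cu2-P4 runs from 2.25 Å through 2.16 Å in the transition state to 2.21 Å.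

Then the energies. The scale is gas-phase electronic energy, from the starting form. The path passes through a saddle point 14.3 kcal/mol above the start. A single initial conformer stands behind the barrier. The second minimum sits 19.8 kcal/mol below the first. From that end form, this step carries an activation barrier of 34.1 kcal/mol for the way back.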